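The reaction as drawn, `COC[C@@H]1C[C@H:8]2[CH:6]=[CH:2][C@:1]1(C(=O)OC)[C:9](=O)[O:7]2>>COC[C@@H]1C[CH:8]=[CH:6][CH:2]=[C:1]1C(=O)OC.O=[C:9]=[O:7]`, places a methyl ester group on C1 and a methoxymethyl group on the ring carbon next to C1. As drawn, from left to right, this step is a retro-Diels-Alder loss of carbon dioxide from the bicyclic adduct of a 2-pyrone and an alkene.

C1 is a bridgehead and a quaternary carbon: it is bonded to C2, to C9, to the carbonyl carbon of the ester group and to the ring carbon that holds the methoxymethyl group. It therefore carries two carbonyl carbons, C9 and that of the ester group. C8 is the other bridgehead. It bears one hydrogen and is bonded to C6, to O7 and to a methylene group, and that methylene group links it to the carbon with the methoxymethyl group. Three bridges of two atoms each join C1 and C8: the alkene carbons C2 and C6, each with one hydrogen; the ring ester atoms C9 and O7, with a carbonyl oxygen on C9; and the saturated pair of carbons. Two bonds break, both in the ring ester bridge. C1-C9 breaks at the quaternary bridgehead, and C8-O7 breaks at the bridgehead with the hydrogen. C9 departs with O7 and its carbonyl oxygen as carbon dioxide, in which O7-C9 rises to a double bond. In the six-membered carbon ring of the other product, C1-C2 and C6-C8 each rise to a double bond and C2-C6 drops to a single bond. That ring holds a conjugated diene, with the ester group on C1 and one hydrogen on C8.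

The two barriers told here count from the reactant at its lowest located minimum; in this class one molecule passes through the saddle point; all at B3LYP-D3(BJ)/def2-SVP, geometries and harmonic frequencies too, as an ideal gas at 298.15 K and 1 atm. A Gibbs free energy of activation adds to the electronic barrier the changes in zero-point energy, thermal enthalpy and, times minus the temperature, entropy. This step's barrier is 28.7 kcal/mol in electronic energy and 26.2 kcal/mol in free energy: a correction of -2.5 kcal/mol. Taken alone the entropy term amounts to -0.5 kcal/mol; with one molecule, translation is kept and rotation nearly so, and what changes is vibration. -3.0 kcal/mol is the median correction over 244 of the class's steps, and -3.5 kcal/mol to -2.6 kcal/mol holds four in five of them; the step told here lies over that range. On a further step of the class take 3.0 kcal/mol off the electronic barrier and keep a margin of 0.5 kcal/mol: that held in at least four of five counted steps. Here: 25.7 kcal/mol with the median correction, 26.2 kcal/mol by the calculation: 0.5 kcal/mol apart, inside the margin; the margin is the longer of that range's two sides from the median, so a step beyond the end nearer the median can still lie inside it. On the same geometries the more reliable ωB97M-V/def2-TZVP gives this step an electronic barrier of 35.9 kcal/mol.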